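Put yourself where the forecaster stood. It could see the drawn reaction, `c1(cc(c(S(=O)(n2c3c(ccc[n:5]3)cc2)=O)c(c1)C)C)C.[CH3:7][Br:2]>>O=S(n1ccc2ccc[n+:5](c12)[CH3:7])(c1c(cc(cc1C)C)C)=O.[Br-:2]`, and the two bonds that change: N5-C7 forms and C7-Br2 breaks. It could see no number from the calculation. You are looking at the same structures now. N5 sits in the six-membered ring, and the nitrogen of the fused five-membered ring carries the sulfonyl group with its trimethylphenyl ring. Bromomethane brings C7 and Br2.

In kind, the step is a displacement of halide from an alkyl halide by a pyridine-type nitrogen.

What would you make of the barrier? The forecaster reasoned that two neutral molecules must develop a cation and an anion here, and it expected that cost to weigh heavily. The forecaster judged N5 a weak nucleophile. It reasoned that the sulfonyl group would reduce the basicity of N5. It expected that group and its trimethylphenyl ring to obstruct the approach of the methyl group. The forecaster assumed a further free-energy cost for bringing the two molecules together.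

And the geometry? The forecaster expected C7-Br2 to be strongly stretched at the saddle point, with substantial departure of the bromide. It expected N5-C7 to be well developed but longer than in the product. It reasoned that the weak nucleophile might push N5-C7 slightly longer than in a simple pyridine, but that reasoning was mistaken: by the Hammond postulate, a weaker nucleophile tends to give a later saddle point with a shorter forming bond.

Now turn to the calculation. OrbMol v2 (a neural network potential) gave both geometries and energies. For all that comes now, energies are gas-phase free energy (298 K and 1 atm, low modes after Grimme), counted from the separate molecules, if nothing else is said.

So how high is the climb? The two reactants face a 41.9 kcal/mol barrier. The blind forecast of 37.0 kcal/mol for the barrier lies 4.9 kcal/mol under the calculated value. The path began from a single initial conformer.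

Now look inside the transition state. GFN2-xTB gave the Wiberg bond orders and the charges. Which way has charge moved? The substrate has given up charge at the saddle point, and the bromomethane has taken up charge at the saddle point. And what about the two bonds? The optimised structure has N5-C7 with a bond order of 0.41 at the transition state and C7-Br2 with a bond order of 0.51.

Next come the distances, one bond at a time. Take the bond to bromine. Here you have a C7-Br2 length of 1.94 Å at the start of the path and C7-Br2 measuring 2.55 Å at the transition state. The guess of 2.60 Å for C7-Br2 is 0.05 Å longer than the calculated value.

What about the bond to nitrogen? Here you have N5-C7 measuring 1.47 Å in the path's last minimum and N5-C7 measuring 1.91 Å at the saddle point. The forecast of 2.00 Å for N5-C7 is 0.09 Å longer than the calculated value. The potential stands in for ωB97M-V in def2-TZVPD.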